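Student: If I see only the two drawn molecules, how high a barrier and what kind of transition state would I come to, and what does the calculation give?

Let us begin with what a forecaster thought on seeing the structures alone. The forecaster reasoned that the boron group on the amide oxygen would drain electron density from the alkene. It thought that the unsubstituted alkene end would then be the site to be attacked. The forecaster argued that the ring oxygen should make the two carbons next to it the attacking ends of the furan. From this it expected a very uneven closure, in which the bond between the two unsubstituted ends would be well along at the saddle point while the bond between the bromine-bearing carbon and the amide-bearing carbon would still be long. As to the height of the climb, the forecaster reasoned that the furan should be a reluctant partner, but it thought that the boron group would compensate. It also expected the missing medium and the endo approach to add something to the barrier. Finally, the forecaster judged that the furan ring would be only slightly changed at the saddle point, so it expected an early transition state on balance.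

Now the structures themselves, with names. In what comes next, partner A is `Br[c:2]1[cH:3][cH:9][cH:5]o1`, which bears C2, C3, C5 and C9, and partner B is `[CH2:7]=[CH:8]/C(N)=[O+]/[B-](Cl)(Cl)Cl`, which bears C7 and C8. The whole reaction is `Br[c:2]1o[cH:5][cH:9][cH:3]1.N/C(=[O+]\[B-](Cl)(Cl)Cl)[CH:8]=[CH2:7]>>N/C(=[O+]\[B-](Cl)(Cl)Cl)[C@H:8]1[C@:2]2(Br)O[C@@H:5]([CH:9]=[CH:3]2)[CH2:7]1`. Two bonds form, C2-C8 and C5-C7. C2 bears the bromine and C8 bears the amide carbon, while C5 and C7 bear only hydrogen besides their ring or chain neighbours. In the drawn product C3-C9 rises to a double bond, and C8-C7 drops to a single bond. The reacting atoms form a ring of six atoms at the saddle point, and the path studied is the endo one, with the amide s-cis and the boron anti.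

Take the geometry bond by bond. For the bond between the two substituted carbons, the optimised saddle point has C2-C8 at 2.73 Å at the transition state. On this distance, the forecast of 2.80 Å for C2-C8 was 0.07 Å too long, which counts as a hit. The other new bond joins the two unsubstituted ends, and here the same structure shows C5-C7 at 1.86 Å. The forecast of 2.10 Å for C5-C7 was 0.24 Å too long. The motion along the reaction coordinate belongs to a single imaginary frequency of 358i cm-1, and within it C5-C7 makes up 92% of the stretching of the two forming bonds in the imaginary mode.

How far have the bonds come in electronic terms? A word on definitions: by bond order is meant the Wiberg bond order in the IAO basis, by charge the IAO charge, at B3LYP-D3(BJ)/def2-SVP. Counted that way, C5-C7 has covered 60% of the way to its product bond order at the transition state, whereas C2-C8 has covered 15% of the way to its product bond order. Electrons have also moved between the molecules, since partner A has given up 0.33 e of charge at the transition state. The mean is the quantity that speaks to the position of the saddle point along the path: on average the two forming bonds stand at 38% of their change in bond order at the transition state. Regarding that position, the blind forecast that the transition state would be early holds: this is an early transition state.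

That leaves the energy, and a convention is needed: unless something else is named, an energy here is a free energy (harmonic, 1 atm) at ωB97M-V/def2-TZVP on geometries from B3LYP-D3(BJ)/def2-SVP in the gas phase, and a barrier is counted from the complex of the two partners. The functional matters for the answer, and one example is a barrier of 12.7 kcal/mol in free energy (harmonic, 1 atm) above the complex of the two partners at PBE0-D3(BJ)/def2-SVP//B3LYP-D3(BJ)/def2-SVP in the gas phase. Another functional, with the same basis set as the geometries, yields a barrier of 17.9 kcal/mol in free energy (harmonic, 1 atm) above the complex of the two partners at ωB97X-D/def2-SVP//B3LYP-D3(BJ)/def2-SVP in the gas phase. The reference treatment of this answer arrives at a barrier of 18.8 kcal/mol in free energy (harmonic, 1 atm) above the complex of the two partners at ωB97M-V/def2-TZVP//B3LYP-D3(BJ)/def2-SVP in the gas phase. For the height of the climb, the blind forecast of 14.0 kcal/mol for the barrier in free energy (harmonic, 1 atm) above the complex of the two partners at ωB97M-V/def2-TZVP//B3LYP-D3(BJ)/def2-SVP in the gas phase was 4.8 kcal/mol too low.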